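A: The step as drawn is `CC(=O)OC[S@:1](=O)[O:2][CH2:4][CH:8]=[C:5](C)C>>CC(=O)OC[S:1](=O)(=[O:2])[C:5](C)(C)[CH:8]=[CH2:4]`. On the left, S1 carries an oxo oxygen, the acetoxymethyl group and O2. O2 is bonded to the methylene carbon C4. C4 is attached to C8, which bears one hydrogen and is double-bonded to C5, and C5 bears two methyl groups.

B: What has to change?

A: C5-S1 forms and C4-O2 breaks. C5-C8 drops to a single bond, C8-C4 rises to a double bond, and O2-S1 rises to a double bond. As drawn, from left to right, this step is a [2,3] rearrangement of an allyl sulfinate to an allyl sulfone.

B: That leaves several questions open. Which of the two bonds moves ahead along the path? Where does the saddle point lie between the two ends? Is there an intermediate on the way? How high is the climb?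

A: Start with the geometry. S1, O2, C4, C8 and C5 form a ring of five atoms at the transition state. Its optimised structure has lengths of 2.60 Å for C5-S1 and 2.08 Å for C4-O2 at the transition state.

B: What are the reference distances at the two ends?

A: The path starts from a C4-O2 distance of 1.44 Å at the reactant end of the path and finishes with a C5-S1 distance of 1.88 Å at the product end of the path. For the electronic side of the structure, bond orders are Wiberg bond orders in the IAO basis and charges are IAO charges, at B3LYP-D3(BJ)/def2-SVP.

B: How far has each bond come, then?

A: C5-S1 has made 22% of its change in bond order at the transition state, while C4-O2 has made 63% of its change in bond order. Along the path C5-S1 lags behind C4-O2. The two forming and breaking bonds have made 42% of their change in bond order on average at the transition state, and the saddle point is central.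

B: And the allyl unit between them?

A: The saddle point has a bond order of 1.45 for C8-C4 at the transition state and a bond order of 1.43 for C5-C8.

B: Does O2 take up charge as it leaves C4?

A: The calculation has O2 with a charge of -0.58 e at the reactant end of the path and O2 with a charge of -0.77 e at the transition state.

B: Is there an intermediate?

A: The path runs in one stage.

B: How high is the climb?

A: The setting, unless another is named: electronic energy, ωB97M-V/def2-TZVP//B3LYP-D3(BJ)/def2-SVP, the gas phase, with a barrier measured from the reactant at its lowest located minimum. The climb comes out as a 31.2 kcal/mol barrier above the reactant at its lowest located minimum, in electronic energy at ωB97M-V/def2-TZVP//B3LYP-D3(BJ)/def2-SVP in the gas phase.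

B: Where does the step end?

A: The step closes with a -8.3 kcal/mol reaction energy between the reactant and the product, each at its lowest located minimum, in electronic energy at ωB97M-V/def2-TZVP//B3LYP-D3(BJ)/def2-SVP in the gas phase.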